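Notes to self, one step. One partner is `C[N-:1][N+:5]#[C:6]C(F)(F)F`. N1 bears a methyl group and the formal negative charge. N5, right beside it, bears the formal positive charge and is triple-bonded to C6, and C6 bears the trifluoromethyl group. So the reacting chain runs N1, N5, C6, with a substituent on each end and none on the middle atom. The other partner is `CO[C:8]#[C:4]C`. Its triple bond joins C8 and C4: C8 bears a methoxy group through the oxygen, and C4 bears a methyl group. No reacting atom in either partner carries a hydrogen.

What joins what? The chain has two ends, N1 and C6, and the other partner offers two carbons, C8 and C4. The pairing in this step joins N1 to C8 and C6 to C4, and the product as drawn is `CO[c:8]1[n:1](C)[n:5][c:6](C(F)(F)F)[c:4]1C`. Nothing leaves: every atom of both partners is still there. Going round the five-membered ring of the product gives N1, N5, C6, C4, C8 and back to N1. The substituents stay where they were: methyl on N1, nothing on N5, trifluoromethyl on C6, methyl on C4, methoxy on C8. So the methoxy carbon ends up beside the methylated nitrogen, and the trifluoromethyl carbon beside the methyl-bearing carbon. C6-C4 forms and N1-C8 forms, both in the same step. The drawn triple bonds C6-N5 and C4-C8 are ring bonds in the product. At the saddle point the reacting atoms form a ring of five atoms.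

No structure was relaxed in a solvent: each number there rests on single points at the gas-phase geometries and is set against the gas phase; energies are electronic, at B3LYP-D3(BJ)/def2-SVP, the barrier counted from the complex of the two partners; 0.5 kcal/mol or less counts as about the same. For this ring closure the calculation gives a barrier of 10.7 kcal/mol in the gas phase. In the conductor-like model acetonitrile raises the barrier by 1.5 kcal/mol and toluene raises it by 0.8 kcal/mol. In SMD acetonitrile raises the barrier by 1.9 kcal/mol and toluene raises it by 1.1 kcal/mol. The conductor-like model and SMD lie within 0.5 kcal/mol of each other in the barrier, for each solvent. The charges are IAO charges. The labelled atoms are N1 with its methyl group, N5, C6 with its trifluoromethyl group, C4 with its methyl group and C8 with its methoxy group; C6-C4 and N1-C8 form, and the bond order falls at N5-N1, C6-N5 and C4-C8. The labelled atoms bear about as much charge, whatever its sign, at the transition state as at the reactant end of the path. Of every 100 steps computed alike whose labelled atoms bear about as much charge, signs aside, at the transition state, acetonitrile in the conductor-like model lowers the barrier in 51, leaves it about the same in 33 and raises it in 16: this step is one of the 16 with the higher barrier; in SMD acetonitrile raises this step's barrier.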